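In the reactant `C/[C:9](N)=[CH:2]/C[C:7](=O)[NH2:4]` the carbon C9 carries a methyl group and an amino group and is drawn with a double bond to C2. C2 bears one hydrogen and is joined through a methylene group to the carbonyl carbon C7, which holds the amide nitrogen N4. In the product `C[C:9](N)([C@@H:2]1C[C:7]1=O)[NH2:4]` the same atoms are connected differently. N4 now stands on C9, beside the amino group that was already there, and C2 is bonded to C7, so that C2, the methylene carbon and C7 make up a three-membered ring that keeps the carbonyl oxygen on C7.

Reading the two drawings against each other gives the list of changes. C7-C2 forms and C9-N4 forms. C7-N4 breaks. C9-C2 drops to a single bond. The whole step is `C/[C:9](N)=[CH:2]/C[C:7](=O)[NH2:4]>>C[C:9](N)([C@@H:2]1C[C:7]1=O)[NH2:4]`. At the saddle point the reacting atoms C9, C2, C7 and N4 form a ring of four atoms. The saddle point and the minima on both sides of it were optimised at B3LYP-D3(BJ)/def2-SVP, and every other level discussed below enters as a single point on those geometries.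

What remains open after this reading is a matter of energy. How high is the barrier of such an exchange of partners? What does the product cost against the reactant? And how far does each value depend on the level that is named with it? A convention is needed at this point: barriers are counted from the minimum at the reactant end of the path; unless something else is named they are given in electronic energy, in the gas phase, at B3LYP-D3(BJ)/def2-SVP.

For the geometry's own level the calculation gives a barrier in electronic energy above the minimum at the reactant end of the path at B3LYP-D3(BJ)/def2-SVP in the gas phase that comes to 75.5 kcal/mol. The step ends with a 47.2 kcal/mol reaction energy in electronic energy between the minima at the two ends of the path at B3LYP-D3(BJ)/def2-SVP in the gas phase.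

The nearest relative by name is the level that leaves out the dispersion term. Its result is a barrier in electronic energy above the minimum at the reactant end of the path at B3LYP/def2-SVP//B3LYP-D3(BJ)/def2-SVP in the gas phase that comes to 76.0 kcal/mol. On the role of that term, at B3LYP-D3(BJ)/def2-SVP, in electronic energy, the D3(BJ) dispersion term moves the barrier, counted from the minimum at the reactant end of the path, by 0.5 kcal/mol, which counts as about the same. The accompanying value for the product is a 47.7 kcal/mol reaction energy in electronic energy between the minima at the two ends of the path at B3LYP/def2-SVP//B3LYP-D3(BJ)/def2-SVP in the gas phase.

Next come the two levels with the other basis set. One of them yields a barrier in electronic energy above the minimum at the reactant end of the path at M06-2X/def2-TZVP//B3LYP-D3(BJ)/def2-SVP in the gas phase that comes to 75.1 kcal/mol. Set against the starting level, going from B3LYP-D3(BJ)/def2-SVP to M06-2X/def2-TZVP//B3LYP-D3(BJ)/def2-SVP, in electronic energy in the gas phase, moves the barrier, counted from the minimum at the reactant end of the path, by 0.4 kcal/mol, which counts as about the same. For the two ends of the path this level has a 43.1 kcal/mol reaction energy in electronic energy between the minima at the two ends of the path at M06-2X/def2-TZVP//B3LYP-D3(BJ)/def2-SVP in the gas phase.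

The remaining level assigns to the same saddle point a barrier in electronic energy above the minimum at the reactant end of the path at ωB97M-V/def2-TZVP//B3LYP-D3(BJ)/def2-SVP in the gas phase that comes to 74.6 kcal/mol. It comes with a 43.2 kcal/mol reaction energy in electronic energy between the minima at the two ends of the path at ωB97M-V/def2-TZVP//B3LYP-D3(BJ)/def2-SVP in the gas phase. As for the barrier, going from B3LYP-D3(BJ)/def2-SVP to ωB97M-V/def2-TZVP//B3LYP-D3(BJ)/def2-SVP, in electronic energy in the gas phase, moves the barrier, counted from the minimum at the reactant end of the path, by 0.9 kcal/mol, which counts as about the same.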